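`COC[C:8]#[N+:1][CH-:2][C:10](C)=[C:3](C)[CH3:5]`

C8, at one end of the reactant's dipole, carries a methoxymethyl group and is triple-bonded to N1, which bears the positive charge. C2 bears the negative charge and one hydrogen. Next along the chain stands C10 with a methyl group, double-bonded to C3. C3 holds two methyl groups, one of them the carbon C5 bearing H5. The reaction as drawn is `COC[C:8]#[N+:1][CH-:2][C:10](C)=[C:3](C)[CH3:5]>>COC/[CH:8]=[N:1]/[CH:2]=[C:10](/C)[C:3](C)=[CH2:5]`.

The step drawn here, read from left to right, is a [1,6] shift of hydrogen from a methyl group, cis to the dipole on the far carbon of the vinyl group, to the nitrile carbon of a C-vinyl nitrile ylide, giving a 2-azatriene.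

Which bonds to hydrogen change? The H5-C5 bond breaks and the H5-C8 bond forms.

Which bonds of the carbon chain change as drawn? C5-C3 rises to a double bond, C10-C2 rises to a double bond, and C3-C10 drops to a single bond.

What is new in the product? The product, `[CH2:5]=[C:3](C)/[C:10](C)=[CH:2]\[N:1]=[CH:8]\COC`, is neutral. C8 now bears the former H5 and is doubly bonded to N1, and C5 is a methylene end.

Geometries from B3LYP-D3(BJ)/def2-SVP; on them electronic energies in the gas phase, barriers from the reactant at its lowest located minimum. +3.0 kcal/mol: by so much this step's barrier moves from B3LYP-D3(BJ)/def2-SVP, 12.0 kcal/mol, to ωB97M-V/def2-TZVP, 15.0 kcal/mol. In its class the 166 steps computed alike have a median move of +2.8 kcal/mol; eight of ten moves range from +2.0 kcal/mol to +3.6 kcal/mol: this step lies inside that span. On a next step computed alike the B3LYP-D3(BJ)/def2-SVP barrier and the class's median together estimate the barrier that ωB97M-V/def2-TZVP would give, allowance 0.8 kcal/mol: of the steps counted, eight of ten or more bear that out. By themselves this step's two barriers differ by 3.0 kcal/mol; the class's median added gives a sum of 14.8 kcal/mol, 0.2 kcal/mol away: within the allowance. This step is one of the 166 steps counted.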